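On the azide `Fc1ccc([N:1]=[N+:4]=[N-:9])cc1`, N1 carries a fluorophenyl ring with the fluorine para to N1, and the terminal nitrogen N9 carries no group; N4 stands between them. On the alkyne `CCCC[C:5]#[CH:8]`, C5 carries a butyl chain and C8 carries a hydrogen.

Which atoms join up? The whole step as drawn is `Fc1ccc([N:1]=[N+:4]=[N-:9])cc1.CCCC[C:5]#[CH:8]>>CCCC[c:5]1[n:9][n:4][n:1](-c2ccc(F)cc2)[cH:8]1`. N1-C8 forms and N9-C5 forms. The product holds a five-membered ring of C5, N9, N4, N1 and C8, with the butyl chain on C5, the fluorophenyl ring on N1 and the hydrogen on C8. The step drawn here, read from left to right, is a 1,3-dipolar cycloaddition of an azide to an alkyne.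

Where does the geometry come from? The saddle point and the minima on both sides were optimised at B3LYP-D3(BJ)/def2-SVP, and each other level below is a single point on those geometries. That leaves three questions open. How high is the barrier at the level of the optimisation? What do the other levels give for it? And what energy separates the two sides of the step?

Energies need a convention before they can be told. Unless something else is named, barriers are counted from the separated molecules and given in electronic energy, in the gas phase, at B3LYP-D3(BJ)/def2-SVP. On that footing, the step has a barrier of 14.6 kcal/mol above the separated molecules, in electronic energy at B3LYP-D3(BJ)/def2-SVP in the gas phase.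

Now the single points, one pair at a time. Two of them carry the functional name of the optimisation. The first of this pair gives a barrier of 18.5 kcal/mol above the separated molecules, in electronic energy at B3LYP/6-31G(d)//B3LYP-D3(BJ)/def2-SVP in the gas phase. The second gives a barrier of 17.9 kcal/mol above the separated molecules, in electronic energy at B3LYP-D3(BJ)/def2-TZVP//B3LYP-D3(BJ)/def2-SVP in the gas phase. Two further single points keep the basis set of the optimisation under a new functional name. The first of these gives a barrier of 14.6 kcal/mol above the separated molecules, in electronic energy at PBE0-D3(BJ)/def2-SVP//B3LYP-D3(BJ)/def2-SVP in the gas phase. The second gives a barrier of 18.9 kcal/mol above the separated molecules, in electronic energy at ωB97X-D/def2-SVP//B3LYP-D3(BJ)/def2-SVP in the gas phase. The remaining level carries a new name in both parts, and there the step has a barrier of 23.2 kcal/mol above the separated molecules, in electronic energy at M06-2X/def2-TZVP//B3LYP-D3(BJ)/def2-SVP in the gas phase.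

Now the two ends of the step: what energy separates the product from the starting molecules? The optimised minima have a reaction energy of -71.2 kcal/mol between the separate, relaxed molecules of the two sides, in electronic energy at B3LYP-D3(BJ)/def2-SVP in the gas phase. The first pair of single points brings a reaction energy of -67.0 kcal/mol between the separate, relaxed molecules of the two sides, in electronic energy at B3LYP/6-31G(d)//B3LYP-D3(BJ)/def2-SVP in the gas phase, and then a reaction energy of -63.7 kcal/mol between the separate, relaxed molecules of the two sides, in electronic energy at B3LYP-D3(BJ)/def2-TZVP//B3LYP-D3(BJ)/def2-SVP in the gas phase. The second pair brings a reaction energy of -80.3 kcal/mol between the separate, relaxed molecules of the two sides, in electronic energy at PBE0-D3(BJ)/def2-SVP//B3LYP-D3(BJ)/def2-SVP in the gas phase, and then a reaction energy of -78.0 kcal/mol between the separate, relaxed molecules of the two sides, in electronic energy at ωB97X-D/def2-SVP//B3LYP-D3(BJ)/def2-SVP in the gas phase. The remaining level brings a reaction energy of -68.0 kcal/mol between the separate, relaxed molecules of the two sides, in electronic energy at M06-2X/def2-TZVP//B3LYP-D3(BJ)/def2-SVP in the gas phase.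

Back to the saddle point: how large is each shift against the level of the optimisation? Beginning again with the first pair, in electronic energy in the gas phase, the change from B3LYP-D3(BJ)/def2-SVP to B3LYP/6-31G(d)//B3LYP-D3(BJ)/def2-SVP raises the barrier, counted from the separated molecules, by 3.9 kcal/mol. For its second member, in electronic energy in the gas phase, the change from B3LYP-D3(BJ)/def2-SVP to B3LYP-D3(BJ)/def2-TZVP//B3LYP-D3(BJ)/def2-SVP raises the barrier, counted from the separated molecules, by 3.3 kcal/mol. Turning to the second pair, in electronic energy in the gas phase, the change from B3LYP-D3(BJ)/def2-SVP to PBE0-D3(BJ)/def2-SVP//B3LYP-D3(BJ)/def2-SVP moves the barrier, counted from the separated molecules, by 0.0 kcal/mol: the two values count as about the same. For its second member, in electronic energy in the gas phase, the change from B3LYP-D3(BJ)/def2-SVP to ωB97X-D/def2-SVP//B3LYP-D3(BJ)/def2-SVP raises the barrier, counted from the separated molecules, by 4.3 kcal/mol. Finally, in electronic energy in the gas phase, the change from B3LYP-D3(BJ)/def2-SVP to M06-2X/def2-TZVP//B3LYP-D3(BJ)/def2-SVP raises the barrier, counted from the separated molecules, by 8.6 kcal/mol.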